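I begin with what the forecaster had. It saw the structures, the bonds that change, the level, the medium and what was asked. It saw no number of the calculation. So I look at the same drawing: `c1cccc([C@H]2c3ccccc3[C@H](C[N:5](C)C)O2)c1.[Br:6][CH2:7]c1ccc(F)cc1>>c1cccc([C@@H]2O[C@H](c3ccccc23)C[N+:5](C)(C)[CH2:7]c2ccc(cc2)F)c1.[Br-:6]`

As drawn, the step is a halide displacement at carbon by a tertiary amine.

I read the drawing myself. The left molecule is the substrate and the right one is the fluorobenzyl bromide. N5 carries two methyl groups and one methylene group. C7 is a methylene carbon that bears the fluorinated ring and Br6. N5-C7 forms. C7-Br6 breaks. Both reactants are neutral. In the products N5 bears a positive charge and the bromine is a bromide anion.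

Now I follow the forecaster. The forecaster reasoned that bromide was a good leaving group. It judged N5 to be a fairly strong nucleophile. The forecaster thought the benzylic carbon was open to attack from the back. Those features should help the reaction. The forecaster argued that charge separation between two neutral partners would keep the barrier up. It assumed that the free energy barrier would lie close to the electronic one. The forecaster reasoned that bromide must leave far enough to build up ion-pair attraction. It expected C7-Br6 to be stretched well beyond its normal length. It expected N5-C7 to be fairly advanced but looser than a normal bond. The benzylic centre should keep that arrangement somewhat loose. The forecaster concluded with one figure for the barrier and one length for each of the two bonds.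

I turn to the calculation.

Coordinates and energies were produced by a neural network potential, OrbMol v2.

Barriers start from the two partners' complex, in gas-phase free energy (1 atm, 298 K, low modes after Grimme), except where stated.

How high is the step? The calculation shows a barrier that comes to 26.9 kcal/mol. The path started from one initial conformer.

The blind guess of 19.0 kcal/mol for the barrier was 7.9 kcal/mol too low.

Now I look at the saddle point itself. GFN2-xTB yielded charges and Wiberg bond orders. For the two changing bonds I read an N5-C7 bond order of 0.36 in the transition structure and a C7-Br6 bond order of 0.44. On charge, the substrate has given up charge at the transition state, and the fluorobenzyl bromide has taken up charge at the saddle point.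

Next come the lengths. For the carbon-bromine bond I set two pictures side by side: C7-Br6 measuring 1.96 Å at the path's reactant end, then C7-Br6 measuring 2.58 Å at the saddle. The guess of 2.55 Å for C7-Br6 proved 0.03 Å too short.

The nitrogen-carbon bond gets two pictures as well: N5-C7 measuring 1.53 Å at the end of the path, then N5-C7 measuring 1.98 Å in the transition structure. The forecast of 2.05 Å for N5-C7 was 0.07 Å too long. The potential stands in for ωB97M-V/def2-TZVPD.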